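At the reactant end of the path, before any bond has started to change, there is a single molecule. The reaction as drawn is `C[C@@H:5]1[CH:3]=[C:4](C2OCCO2)[CH2:9][S:2]1(=O)=O>>C/[CH:5]=[CH:3]\[C:4](C1OCCO1)=[CH2:9].O=[S:2]=O`. As drawn, from left to right, this step is a cheletropic loss of sulfur dioxide from a 3-sulfolene to a diene.

What is the reactant? It is a five-membered ring of four carbons and one sulfur, with one carbon-carbon double bond in the ring and two oxygens doubly bonded to the sulfur. Going round the ring from the sulfur, the atoms are S2, C5, C3, C4 and C9, and C9 closes back onto S2. The ring double bond joins C3 and C4. S2 is bound to the ring carbons C5 and C9, and each of these is bound to one end of that double bond.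

What sits on the reacting atoms? C5 bears a methyl group and one hydrogen, and it is the stereocentre of the molecule. C9 is a methylene group. C3 bears one hydrogen. C4 bears a dioxolane ring, attached through the carbon that stands between the two oxygens of that ring. This group sits on C4, the neighbour of C9, and C3 stands between C4 and C5. The two carbons bound to S2 differ as drawn: C5 carries a methyl group and a hydrogen, C9 two hydrogens.

What leaves? Two bonds break: C5-S2 breaks and C9-S2 breaks. S2 departs with both of its oxygens as sulfur dioxide, `O=S=O`.

What becomes of the four carbons? They stay joined as an open chain of C5, C3, C4 and C9. C5-C3 rises to a double bond. C4-C9 rises to a double bond. C3-C4 drops to a single bond. The result is the diene `[CH2:9]=[C:4](/[CH:3]=[CH:5]\C)C1OCCO1`, in which C3-C4 is the single bond between the two double bonds. C5 is a stereocentre in the reactant and an alkene carbon in the diene. The methyl group stays on C5 and the dioxolane ring stays on C4.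

How much energy does the path take, how far have the two breaking bonds come at the saddle point, and where does this step stand among its like?

At B3LYP-D3(BJ)/def2-SVP in the gas phase: electronic energies, counted from the minimum at the reactant end of the path; a bond's progress is the share made of its change in Wiberg bond order between the path's two ends. 20.7 kcal/mol up to the saddle point, +1.5 kcal/mol from end to end of the path. At the saddle point C5-S2 measures 2.45 Å (bond order 0.28) and C9-S2 measures 2.26 Å (bond order 0.38).

The 408 steps of its class, computed alike, have a median of 54% for how far the two breaking bonds have come at the saddle point, and eight of ten lie between 50% and 58%; here it is 56% on the mean: this step lies inside that span. Up to a reaction energy of +1.1 kcal/mol, their median, these steps make up the half with the lower reaction energies, with saddle points at a median of 54%; the other half at 55%: within a point of each other: in this class the two halves do not part; this step is of the half with the higher reaction energies. Three classes computed alike, in the order of their median reaction energies, each with that median and with the median of how far the bonds have come at its saddle points: 196 steps of the kind a retro-Diels-Alder loss of dinitrogen from the bicyclic adduct of an azine and an alkene: -35.2 kcal/mol, 39%; 53 steps of the kind a [2+2] cycloaddition of a ketene with an alkene to a cyclobutanone: -28.4 kcal/mol, 41%; this step's own class, 408 steps: +1.1 kcal/mol, 54%. Within 4 points of the median of this step's class: there lie eight of ten or more of its steps, and so much a next step of the class has to allow for. On the same geometries the more reliable ωB97M-V/def2-TZVP gives this step a barrier of 36.5 kcal/mol and a reaction energy of +14.7 kcal/mol. At ωB97M-V/def2-TZVP the median reaction energy for this step's class would be about +14 kcal/mol in place of +1.1 kcal/mol.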